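`C[C:7](=[O:8])/[CH:2]=[CH:9]\[O:6][C:1](=O)C1OCCO1>>C/[C:7]([O:8][C:1](=O)C1OCCO1)=[CH:2]/[CH:9]=[O:6]`

`CC(=O)c1ccc([C:1](=O)[O:6]/[CH:9]=[CH:2]\[C:7](C)=[O:8])cc1>>CC(=O)c1ccc([C:1](=O)[O:8]/[C:7](C)=[CH:2]\[CH:9]=[O:6])cc1`

Read from left to right, both reactions drawn here are of one class: each is a 1,5-shift of an acyl group between the two oxygens of an enol ester of a 1,3-dicarbonyl compound.

The reacting part is the same in the 1,3-dioxolan-2-yl member and the 4-acetylphenyl member. Each starts from a four-carbon chain with a methyl ketone at one end: C7 carries the methyl group and the ketone oxygen O8. C7 is joined to C2, C2 is double-bonded to C9, and C9 carries the ester oxygen O6. O6 is bonded to C1, the carbonyl carbon of the acyl group.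

In both reactions the new bond O8-C1 forms and O6-C1 breaks, so the acyl group passes from one oxygen of the chain to the other. The chain is redrawn in the same step: C7-C2 rises to a double bond, C2-C9 drops to a single bond, C9-O6 rises to a double bond and O8-C7 drops to a single bond.

The one change between the members is the group on C1, the atom that loses one bond to oxygen and gains another. In the 1,3-dioxolan-2-yl member, C1 is joined to the ring carbon between the two ring oxygens. That ring has five members. In the 4-acetylphenyl member, C1 is joined to a benzene ring with an acetyl group at the opposite position.

Each product is again an enol ester: C9 is now an aldehyde carbon, and O8 on C7 carries the acyl group.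

Both kinds of energy are computed on one set of geometries, optimised at B3LYP-D3(BJ)/def2-SVP, with the harmonic frequencies from there; for either member a barrier is the height above the reactant at its lowest located minimum; at 1.0 kcal/mol or less a gap counts as too close to call; the level and the medium stay the same throughout: B3LYP-D3(BJ)/def2-SVP, in the gas phase; for the free energies every molecule counts as an ideal gas at 1 atm and 298.15 K.

In electronic energy the calculation gives 16.0 kcal/mol for the 1,3-dioxolan-2-yl member and 18.9 kcal/mol for the 4-acetylphenyl member; the gap is 2.9 kcal/mol, and the lower barrier is the 1,3-dioxolan-2-yl member's.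

In free energy, the 1,3-dioxolan-2-yl member has a barrier of 16.2 kcal/mol and the 4-acetylphenyl member one of 18.9 kcal/mol: the 1,3-dioxolan-2-yl member has the lower barrier, by 2.7 kcal/mol.

The change from electronic energy to free energy moves the 1,3-dioxolan-2-yl member's barrier by +0.2 kcal/mol and the 4-acetylphenyl member's by 0.0 kcal/mol; taken as the 4-acetylphenyl member's barrier less the 1,3-dioxolan-2-yl member's, the gap is +2.9 kcal/mol in electronic energy and +2.7 kcal/mol in free energy, a move of 0.2 kcal/mol.

With 311 pairs of 235 reactions of this class counted, a gap moves by 0.4 kcal/mol in the median where a barrier moves by 0.6 kcal/mol (sizes alone), and by 0.7 kcal/mol or less in eight pairs of ten; where the gap is called in electronic energy, in 175 pairs, the order holds in free energy in 148, turns in none and is too close to call in 27; the count takes in this pair too.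

Where a further pair of the class comes in, the estimate of the gap in free energy is the gap in electronic energy, to within 0.7 kcal/mol in eight cases of ten; against a gap's 0.4 kcal/mol, a barrier's own median move is 0.6 kcal/mol: more, but not twice as much; none of these numbers says how accurate the harmonic treatment is.

This pair's own move of the gap, 0.2 kcal/mol, lies within the 0.7 kcal/mol that covers eight cases of ten; the pair's order holds: the 1,3-dioxolan-2-yl member has the lower barrier in electronic energy and in free energy.

How often such an estimate holds was counted on some computed cases of the class; for further cases it may hold less often.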